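Student: What does this step do at its atoms, and how far is its barrier corrected?

Tutor: Let us begin with the drawing: `C/[N:1]=[CH:5]/[CH-:8][N+:3]#[C:9]C#N>>C[n:1]1[cH:5][cH:8][n:3][c:9]1C#N`. The step drawn here, read from left to right, is a ring closure of a C-imidoyl nitrile ylide to an imidazole. A methyl group sits on N1 at one end of the open chain, and a cyano group sits on C9 at the other end. N1 is doubly bonded to C5, which bears one hydrogen. C5 is singly bonded to C8, which bears one hydrogen and the formal negative charge. C8 is bonded to N3, which bears the formal positive charge and is triply bonded to C9. One bond forms: C9-N1 closes between the two ends of the chain. C9-N3 drops to a double bond, C5-N1 drops to a single bond, and C8-C5 rises to a double bond. The product is a five-membered ring free of formal charges, with the methyl group on N1 and the cyano group on C9. Both barriers count from the reactant at its lowest located minimum, at B3LYP-D3(BJ)/def2-SVP, with geometries and harmonic frequencies of that level, as an ideal gas at 298.15 K and 1 atm; in this class one molecule passes through the saddle point. Zero-point energy, thermal enthalpy and entropy all change on the way up; the first two changes, and minus the temperature times the third, make the electronic barrier a free energy of activation. A barrier of 4.6 kcal/mol in free energy stands beside this step's electronic barrier of 4.3 kcal/mol: the correction is +0.3 kcal/mol. The entropy term alone comes to +0.8 kcal/mol: a single molecule keeps its translation and nearly all its rotation on the way to the saddle point. Counted over 77 of the class's steps, the correction has a median of +0.6 kcal/mol; the middle four fifths reach from +0.1 kcal/mol to +1.2 kcal/mol; the step told here lies inside that range. The electronic barrier of a further step, raised by 0.6 kcal/mol, estimates the barrier in free energy; the margin, 0.6 kcal/mol, was enough for at least four in five counted steps. Tried on this step: 4.3 kcal/mol and 0.6 kcal/mol add up to 4.9 kcal/mol; the calculation gives 4.6 kcal/mol: 0.3 kcal/mol off, inside the margin.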